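How high is the barrier for the step between the substrate and the pyridone, and what do its bonds to hydrogen look like at the saddle point? The step as drawn is `C1CCC[NH+:3]1[C@:11](C1C(COC=1Nc1cc(C(F)(F)F)ccc1)=O)(OC)[O-:1].c1[c:5](=[O:8])[nH:2]ccc1>>C1([C@:11]([OH:1])(OC)[N:3]2CCCC2)=C(OCC1=O)Nc1cc(ccc1)C(F)(F)F.c1c[n:2][c:5]([OH:8])cc1`. As drawn, the step is a proton relay by way of 2-pyridone which converts a zwitterionic tetrahedral adduct into the neutral form.

In the substrate, C11 is a tetrahedral carbon with four neighbours: the oxygen of a methoxy group, O1, N3 and a carbon of the oxygen-containing ring. O1 bears a negative formal charge. N3 bears H3 and a positive formal charge. The ring carbon on C11 is doubly bonded to a carbon that carries an amine nitrogen, and the aryl ring on that nitrogen has a trifluoromethyl group. The pyridone is a six-membered ring. In it, N2 bears H2, and the adjacent C5 is doubly bonded to O8. In the products, the former H2 stands on O1 and the former H3 on O8, and neither O1 nor N3 has a formal charge.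

Four bonds are involved: O1-H2 forms, H3-O8 forms, N3-H3 breaks and N2-H2 breaks. O8-C5 becomes single. Each of the two hydrogens leaves a nitrogen for an oxygen of the other molecule.

The two breaking bonds appear as N3-H3 at 1.05 Å in the path's first minimum and N2-H2 at 1.04 Å at the path's reactant end. Which hydrogen has come closer to its oxygen at the saddle point, and which has moved further from its nitrogen? O1-H2 in the transition structure, 1.20 Å, is shorter than H3-O8, 1.32 Å. On the nitrogen side, N2-H2 at the transition state, 1.29 Å, is longer than N3-H3, 1.18 Å. The two new bonds appear as O1-H2 at 0.99 Å at the end of the path and H3-O8 at 1.00 Å in the path's last minimum.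

How much bonding do the distances at the saddle point carry? For this question, GFN2-xTB yielded the bond orders, of Wiberg's kind. The two new bonds show a bond order of 0.44 for O1-H2 at the transition state and a bond order of 0.32 for H3-O8. The two breaking bonds show a bond order of 0.56 for N3-H3 and a bond order of 0.42 for N2-H2. And the carbon-oxygen bonds at O1 and O8? The calculation finds a bond order of 1.13 for C11-O1 and a bond order of 1.34 for O8-C5.

What remains is the energy. For the energies, barriers start from the minimum at the start of the path, as gas-phase free energy (298 K, 1 atm, Grimme's treatment of low modes), save where noted; in that minimum the molecules lie together as a single complex. Both energies and geometries were taken from OrbMol v2, which is a neural network potential. This step has a 1.5 kcal/mol barrier. And what lies on the product side? The calculation puts the step at a -3.6 kcal/mol reaction energy from start to end of the path, where the products lie together as one complex. The path was followed from one starting conformer. The potential approximates ωB97M-V in def2-TZVPD. A shift fitted to DFT on similar steps lowered the energy of the saddle point by three tenths of a kcal/mol.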